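A: Nothing is made or broken in either step, and each molecule is drawn alike at the start and at the end. Every ring and every substituent stays where it was.

B: Then let us see the drawings. Here is `C[c:1]1ccc(Cl)[cH:3][c:4]1-[n:8]1[n:2]nc(C(=O)Nc2ccc(SC#N)cc2)[c:6]1[CH3:7]`, compound P: a benzene ring carrying a chlorine and a methyl group, joined through N8-C4 to a triazole ring, which also carries an amide leading to a second benzene ring with a thiocyanate group.

A: And here is `COc1ccc2c(c1)[o:14][c:13](-[c:11]1[cH:15]cc(O)c[c:16]1O)[c:10]2[CH3:12]`, compound Q: a benzofuran with a methoxy group on its benzene part, joined through C13-C11 to a benzene ring carrying hydroxy groups.

B: Each shows a biaryl-type turn through the plane.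

A: In both, a five-membered aromatic ring meets a six-membered aromatic ring through a single bond. The difference at that bond is its five-membered end: a ring nitrogen in compound P, a ring carbon in compound Q, with an oxygen in the ring of compound Q.

B: OrbMol v2 (a neural network potential) provided energies and coordinates.

A: Good, then take compound P first. Which atoms flank its axis?

B: Of the four atoms beside the axis of compound P, N2 is bare, C6 bears a methyl group, C3 bears a hydrogen and C1 bears a methyl group. In the flat form of compound P C6 lines up with C3, and N2 with C1.

A: And the motion itself?

B: The twist of one ring against the other of compound P moves from about 70° through 0° at the saddle point to about 70°. On the edge where C6 of compound P faces C3, the closest contact at the transition state is H7···H3 at 2.02 Å.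

A: Now compound Q, with the same questions. Which atoms flank its axis, and how does it turn?

B: Around C13-C11 of compound Q, C10 bears a methyl group, O14 is bare, C16 bears a hydroxy group and C15 bears a hydrogen. In the flat form of compound Q C10 lines up with C15, and O14 with C16. The twist about C13-C11 of compound Q moves from about 40° through 0° at the saddle point to about 40°. Where C10 of compound Q passes C15, the nearest approach is H12···H15 at 2.18 Å.

A: That leaves the energies.

B: The zero is the starting form, in gas-phase electronic energy.

A: The calculation shows an 8.5 kcal/mol barrier for compound P and a 1.9 kcal/mol barrier for compound Q.

B: A single starting conformer stands behind each barrier.

A: And how do the end points of each step compare?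

B: The end minus the start of compound P is 0.0 kcal/mol, too little to call one the lower. End minus start of compound Q is 0.0 kcal/mol, too little to call one the lower.

A: What stands behind these energies?

B: The potential approximates ωB97M-V with def2-TZVPD.

A: How far did the search along each turn go?

B: Each molecule has a single located transition state here, and more may exist.

A: Set the pair side by side for me.

B: Compound Q passes over a barrier 6.6 kcal/mol lower than that of compound P.

A: Before we put that on the axis alone, look again at the far ends of both drawings.

B: These molecules differ in more than the groups next to the axis.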